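Three groups stand at the reacting atoms of `CC(=O)Oc1cc[c:1]([O:3]/[C:2](C(F)(F)F)=[N:5]/C)cc1>>CC(=O)Oc1cc[c:1]([N:5](C)[C:2](C(F)(F)F)=[O:3])cc1`: an aryl ring on O3, a trifluoromethyl group on C2 and a methyl group on N5. The step drawn here, read from left to right, is a Chapman rearrangement.

The reactant is an aryl imidate. Its carbon C2 has three partners: the trifluoromethyl group, O3 by a single bond and N5 by a double bond. O3 links C2 to C1, a carbon of a six-membered benzene ring. The ring carbon para to C1 bears the oxygen of an acetate ester, and the two ring carbons flanking C1 each bear a hydrogen atom. N5 bears its methyl group and no hydrogen. Reactant and product are isomers, and neither carries a formal charge.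

Four bonds change, all of them among C1, C2, O3 and N5. C1-O3 breaks and C1-N5 forms, which gives the ring carbon C1 a nitrogen partner in place of its oxygen partner. O3-C2 rises to a double bond, and C2-N5 drops to a single bond. The acetate ester, the trifluoromethyl group and the methyl group on N5 keep all their bonds. The product is a tertiary amide, a trifluoroacetamide: N5 now bears the aryl ring, the methyl group and the carbonyl carbon C2, and O3 is the carbonyl oxygen.

Gas phase, electronic energies, barriers from the reactant at its lowest located minimum; the geometries come from B3LYP-D3(BJ)/def2-SVP. From B3LYP-D3(BJ)/def2-SVP to ωB97M-V/def2-TZVP this step's barrier goes from 44.2 kcal/mol to 44.1 kcal/mol: by -0.1 kcal/mol. Eight of ten of the 102 steps of its class computed alike show a move between -0.8 kcal/mol and +1.2 kcal/mol, with a median of +0.3 kcal/mol: this step lies inside that span. A small median move, +0.3 kcal/mol: on a next step of this class computed alike allow for 1.1 kcal/mol around the barrier at B3LYP-D3(BJ)/def2-SVP with the median added: so near the sum came to the barrier at ωB97M-V/def2-TZVP in eight of ten or more of these steps. For this step too the sum came within the allowance: 44.5 kcal/mol, 0.4 kcal/mol from its barrier at ωB97M-V/def2-TZVP.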